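Groups first, straight off the drawing `C[C:6](=[CH2:7])[CH-:8][N+:9]#[C:4]c1ccccc1F>>C[C:6]1=[CH:8][N:9]=[C:4](c2ccccc2F)[CH2:7]1`: C4 carries a fluorophenyl ring, C6 carries a methyl group, and C7 is a methylene end with two hydrogens. The fluorine stands on the ring carbon next to the one bound to C4. The step drawn here, read from left to right, is a 1,5-electrocyclisation of a C-vinyl nitrile ylide. On the left, `[CH2:7]=[C:6](C)[CH-:8][N+:9]#[C:4]c1ccccc1F` is a chain with two formal charges: N9 is positive, and C8, which holds one hydrogen, is negative. N9 has a triple bond to C4 and a single bond to C8, and C6 stands between C8 and C7, single-bonded to the former and double-bonded to the latter. On the right, `C[C:6]1=[CH:8][N:9]=[C:4](c2ccccc2F)[CH2:7]1` is a neutral five-membered ring of four carbons and one nitrogen, with the fluorophenyl group as one substituent and the methyl group as another. The new bond is C4-C7, and it closes that ring. No bond between two atoms is gone on the right. C4-N9 drops to a double bond, C6-C7 drops to a single bond, and C8-C6 rises to a double bond. C4 has two non-hydrogen neighbours on the left and three on the right; C7 has one on the left and two on the right. Both levels are run on one set of geometries, from B3LYP-D3(BJ)/def2-SVP; by reaction energy is meant the difference between the reactant and the product, each at its lowest located minimum; the comparison is of electronic energies in the gas phase. This step's reaction energy is -47.3 kcal/mol at M06-2X/def2-TZVP and -50.7 kcal/mol at ωB97M-V/def2-TZVP; that is a shift of -3.4 kcal/mol. In this class, with 99 steps counted, shifts run from -4.2 kcal/mol to -3.2 kcal/mol in eight cases of ten, with a median of -3.9 kcal/mol; among those counted, this step lies inside that span. For a further step in this class, the class's rule gives that step's reaction energy at ωB97M-V/def2-TZVP as the one at M06-2X/def2-TZVP less 3.9 kcal/mol, usually to within 0.7 kcal/mol, that span's farthest reach from its median; it is the shift's spread that the margin measures: how near either level comes to the true value is another matter. For this step the rule yields -47.3 kcal/mol less 3.9 kcal/mol, that is -51.2 kcal/mol, where ωB97M-V/def2-TZVP gives -50.7 kcal/mol; the difference, 0.5 kcal/mol, is inside the margin.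

How often such an estimate holds was counted on some computed cases of the class; for further cases it may hold less often.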